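Which groups sit on or next to the reacting atoms in `FC(F)(F)c1cccc(/[N:2]=[CH:6]/[CH:8]=[N+:1]=[N-:7])c1>>FC(F)(F)c1cccc(-[n:2]2[n:7][n:1][cH:8][cH:6]2)c1`? The step drawn here, read from left to right, is a ring closure of an alpha-diazoimine to a 1,2,3-triazole.

In the reactant, N2 is the imine nitrogen. It carries a phenyl ring with a trifluoromethyl group in the meta position, and it is double-bonded to C6. C6 bears one hydrogen and is joined by a single bond to C8, which also bears one hydrogen. C8 is the carbon of the diazo group and is double-bonded to N1. N1 carries the formal positive charge, and the terminal nitrogen N7 carries the formal negative charge.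

Which atoms become bonded? The chain runs N2, C6, C8, N1, N7, and its two ends are unbonded in the reactant. The bond that forms is N2-N7.

What else changes in the drawing? With the product drawn in localised bonds, N2-C6 drops to a single bond and C6-C8 rises to a double bond. The carbon-nitrogen double bond of the diazo group becomes a single bond.

What is new in the product? It holds a new five-membered ring of three nitrogens and two carbons. N2 now bears three single bonds, to N7, to C6 and to the phenyl ring, and the formal charges on N1 and N7 are gone.

The geometries come from B3LYP-D3(BJ)/def2-SVP; the barriers, electronic energies in the gas phase, count from the reactant at its lowest located minimum. This step's barrier reads 7.6 kcal/mol at B3LYP-D3(BJ)/def2-SVP and 8.9 kcal/mol at B3LYP-D3(BJ)/def2-TZVP, a move by +1.3 kcal/mol. Computed alike, 92 steps of its class show a median move of +1.1 kcal/mol; between +0.6 kcal/mol and +1.3 kcal/mol fall eight of ten moves: this step lies at the upper edge of that span. The class's median added to the barrier at B3LYP-D3(BJ)/def2-SVP estimates the barrier at B3LYP-D3(BJ)/def2-TZVP for a next step computed alike, 0.5 kcal/mol being the allowance: no fewer than eight of ten counted steps lay within the allowance. Taken as it is, this step's barrier at B3LYP-D3(BJ)/def2-SVP misses the one at B3LYP-D3(BJ)/def2-TZVP by 1.3 kcal/mol; the sum with the median, 8.7 kcal/mol, is 0.2 kcal/mol off, within the allowance. The 92 steps counted include this step.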